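`[CH:3]#[N+:1][NH-:4].COC(=O)O[CH:7]=[C:5](C)C`

We begin with the ring of five reacting atoms at the saddle point: C3, N1, N4, C5 and C7. On the board, the step as drawn is `[CH:3]#[N+:1][NH-:4].COC(=O)O[CH:7]=[C:5](C)C>>COC(=O)O[C@@H:7]1[CH:3]=[N:1][NH:4][C:5]1(C)C`. As drawn, from left to right, this step is a 1,3-dipolar cycloaddition of a nitrile imine to an alkene.

Let us read the left side slowly. In the small molecule, C3 carries one hydrogen and is drawn triple to N1, which bears the positive charge. N4 carries a hydrogen and the negative charge. In the other molecule, C7 and C5 share a double bond; C7 carries one hydrogen and the oxygen of the carbonate group, and C5 carries two methyl groups. Now the right side. Two bonds are new: C3-C7 forms, and N4-C5 forms. C7-C5 drops to a single bond, and C3-N1 is drawn double there. The drawn product holds a five-membered ring, with C7 as its one drawn stereocentre.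

The saddle point and the minima on both sides come from an optimisation at B3LYP-D3(BJ)/def2-SVP. Every other level we look at today is a single point on those geometries. Two questions stand on the board. How high is the barrier at each level, and what is the reaction energy? How far does each level stand from the geometry's own?

The setting, unless another is named: electronic energy, B3LYP-D3(BJ)/def2-SVP, the gas phase, with a barrier measured from the separated molecules. We start with the geometry's own level. The calculation gives a barrier of 6.2 kcal/mol in electronic energy above the separated molecules at B3LYP-D3(BJ)/def2-SVP in the gas phase. For the two sides it finds a -61.5 kcal/mol reaction energy in electronic energy between the separate, relaxed molecules of the two sides at B3LYP-D3(BJ)/def2-SVP in the gas phase.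

Now the other levels, one functional after another. What does B3LYP/def2-SVP say on these structures? Its single point yields a barrier of 13.4 kcal/mol in electronic energy above the separated molecules at B3LYP/def2-SVP//B3LYP-D3(BJ)/def2-SVP in the gas phase. Across the step we have a -53.7 kcal/mol reaction energy in electronic energy between the separate, relaxed molecules of the two sides at B3LYP/def2-SVP//B3LYP-D3(BJ)/def2-SVP in the gas phase. In electronic energy in the gas phase, the change from B3LYP-D3(BJ)/def2-SVP to B3LYP/def2-SVP//B3LYP-D3(BJ)/def2-SVP raises the barrier, counted from the separated molecules, by 7.2 kcal/mol.

Two levels remain; they share a functional and differ in basis set. Taking the first of these, we obtain a barrier of 7.3 kcal/mol in electronic energy above the separated molecules at M06-2X/6-31G(d)//B3LYP-D3(BJ)/def2-SVP in the gas phase. Across the step stands a -70.9 kcal/mol reaction energy in electronic energy between the separate, relaxed molecules of the two sides at M06-2X/6-31G(d)//B3LYP-D3(BJ)/def2-SVP in the gas phase. In electronic energy in the gas phase, the change from B3LYP-D3(BJ)/def2-SVP to M06-2X/6-31G(d)//B3LYP-D3(BJ)/def2-SVP raises the barrier, counted from the separated molecules, by 1.1 kcal/mol.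

The second of the pair brings a barrier of 8.2 kcal/mol in electronic energy above the separated molecules at M06-2X/6-311+G(d,p)//B3LYP-D3(BJ)/def2-SVP in the gas phase. Beside it we write a -67.4 kcal/mol reaction energy in electronic energy between the separate, relaxed molecules of the two sides at M06-2X/6-311+G(d,p)//B3LYP-D3(BJ)/def2-SVP in the gas phase. In electronic energy in the gas phase, the change from B3LYP-D3(BJ)/def2-SVP to M06-2X/6-311+G(d,p)//B3LYP-D3(BJ)/def2-SVP raises the barrier, counted from the separated molecules, by 2.0 kcal/mol.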